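In `CC[N+:7](=[CH2:8])[O-:6].C/[N:3]=[CH:9]/CC(F)F>>CC[N:7]1[CH2:8][N:3](C)[C@H:9](CC(F)F)[O:6]1` the bonds that have to be made are C8-N3 and O6-C9, and C8-N7 and N3-C9 each drops to a single bond, with no bond broken outright. The step drawn here, read from left to right, is a 1,3-dipolar cycloaddition of a nitrone to an imine.

The nitrone, `[CH2:8]=[N+:7]([O-:6])CC`, supplies a three-atom unit that runs C8, N7, O6. C8 is a methylene end with two hydrogens, joined to N7 by a double bond. N7 carries an ethyl group and the formal positive charge, and O6, bonded to N7 alone, carries the formal negative charge. The N7-O6 bond is drawn single on both sides of the arrow.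

The imine, `C/[N:3]=[CH:9]/CC(F)F`, supplies a two-atom unit, N3 and C9. N3 bears a methyl group. C9 bears one hydrogen and a difluoroethyl group, with both fluorine atoms on the terminal carbon of that chain and a methylene between that carbon and C9. As drawn, the methyl group and the difluoroethyl group stand trans across the N3-C9 double bond.

The pairing as drawn joins the methylene carbon C8 of the nitrone to the imine nitrogen N3, and the oxygen O6 to the imine carbon C9. The transition state of this step is exo, and at that saddle point the reacting atoms form a ring of five atoms.

The product, `CC[N:7]1[CH2:8][N:3](C)[C@H:9](CC(F)F)[O:6]1`, is a neutral saturated heterocycle, closed by the new bonds C8-N3 and O6-C9, and its C9 is a stereocentre drawn with a defined configuration.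

Counted from the separated molecules: electronic energies, gas phase, geometries from B3LYP-D3(BJ)/def2-SVP throughout. Between B3LYP-D3(BJ)/def2-SVP and ωB97M-V/def2-TZVP this step's barrier moves by +4.1 kcal/mol: from 9.7 kcal/mol to 13.8 kcal/mol. In its class, 56 steps computed alike, the same change comes to +3.3 kcal/mol in the median and to between +2.1 kcal/mol and +4.5 kcal/mol in eight of ten: this step lies inside that span. A next step of this class computed alike: its barrier at B3LYP-D3(BJ)/def2-SVP plus the class's median, give or take 1.2 kcal/mol, is what to expect at ωB97M-V/def2-TZVP: it held in eight of ten or more of these steps. On this step itself 9.7 kcal/mol with the median added gives 13.0 kcal/mol, 0.8 kcal/mol from the 13.8 kcal/mol at ωB97M-V/def2-TZVP: within that allowance; with nothing added the two barriers lie 4.1 kcal/mol apart; this step is itself among the 56 steps counted.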